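The ring in which the bonds change has six atoms, and the reaction as drawn shows them: `CO[c:4]1o[cH:3][cH:5][cH:6]1.Fc1cc(F)cc([CH:7]=[O:1])c1>>CO[C@@:4]12O[C@@H:3]([CH:5]=[CH:6]1)[O:1][C@@H:7]2c1cc(F)cc(F)c1`. Four of the six, C3, C5, C6 and C4, belong to the five-membered ring of `CO[c:4]1[cH:6][cH:5][cH:3]o1`, where C4 carries the methoxy group and the ring oxygen joins C4 to C3. The other two, C7 and O1, are the carbonyl carbon and oxygen of `[O:1]=[CH:7]c1cc(F)cc(F)c1`, and C7 also bears an aryl ring with two fluorines. As drawn, from left to right, this step is a hetero-Diels-Alder reaction of a diene with a heterodienophile. Two bonds form, C4-C7 and C3-O1. So the carbonyl carbon ends up on the carbon with the methoxy group, and the carbonyl oxygen on the carbon with the hydrogen. C7-O1 drops to a single bond. C4-C6 and C5-C3 drop to single bonds, and C6-C5 rises to a double bond. In `CO[C@@:4]12[CH:6]=[CH:5][C@@H:3]([O:1][C@@H:7]1c1cc(F)cc(F)c1)O2` the old ring oxygen bridges C4 and C3, while C4 still holds its methoxy group and C3 its hydrogen. The transition state on this path is exo.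

What does it cost to reach that saddle point? And how many correct numbers exist for one and the same structure: from which starting point is the climb counted, what happens when the same geometries go to other levels, and what does a continuum solvent do to the count?

The setting, unless another is named: electronic energy, ωB97M-V/def2-TZVP//B3LYP-D3(BJ)/def2-SVP, the gas phase, with a barrier measured from the separated molecules. In the calculation the step has a barrier of 23.8 kcal/mol at ωB97M-V/def2-TZVP//B3LYP-D3(BJ)/def2-SVP in the gas phase, in electronic energy, above the separated molecules. The two molecules can also sit together as a complex, a minimum of its own, and the count can start from there. The same saddle point then has a barrier of 28.7 kcal/mol at ωB97M-V/def2-TZVP//B3LYP-D3(BJ)/def2-SVP in the gas phase, in electronic energy, above the complex of the two partners. How far apart do the two zeros lie at the level of the geometries? Counted from the complex of the two partners the barrier in electronic energy at B3LYP-D3(BJ)/def2-SVP in the gas phase is 7.7 kcal/mol higher than counted from the separated molecules. The depth of the complex is no sharp number here: in a double-zeta basis close partners borrow each other's basis functions, and that lowers both the complex and the transition state by a few kcal/mol against the separated molecules.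

Now hold the geometries fixed and change only the level, for the saddle point and the minima alike. The barrier in electronic energy above the separated molecules in the gas phase, always with the saddle point and the minima on both sides as optimised at B3LYP-D3(BJ)/def2-SVP, comes to 22.3 kcal/mol at B3LYP-D3(BJ)/def2-SVP, 30.6 kcal/mol at B3LYP/6-31G(d), 23.7 kcal/mol at ωB97X-D/def2-SVP, 27.7 kcal/mol at ωB97X-D/def2-TZVP and 23.8 kcal/mol at ωB97M-V/def2-TZVP. Each shift is worth writing down on its own, against the level of the geometries. Taking them one by one, in electronic energy in the gas phase, the change from B3LYP-D3(BJ)/def2-SVP to B3LYP/6-31G(d)//B3LYP-D3(BJ)/def2-SVP raises the barrier, counted from the separated molecules, by 8.3 kcal/mol. Next, in electronic energy in the gas phase, the change from B3LYP-D3(BJ)/def2-SVP to ωB97X-D/def2-SVP//B3LYP-D3(BJ)/def2-SVP raises the barrier, counted from the separated molecules, by 1.4 kcal/mol. And for the last one I want on record, in electronic energy in the gas phase, the change from B3LYP-D3(BJ)/def2-SVP to ωB97X-D/def2-TZVP//B3LYP-D3(BJ)/def2-SVP raises the barrier, counted from the separated molecules, by 5.4 kcal/mol.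

Last comes the medium, a separate knob from the level. Each solvent comes with two continuum models, so I note them in pairs. At B3LYP-D3(BJ)/def2-SVP, in electronic energy, a conductor-like polarizable continuum model of toluene in place of the gas phase raises the barrier, counted from the separated molecules, by 1.1 kcal/mol, and at B3LYP-D3(BJ)/def2-SVP, in electronic energy, the SMD (solvation model based on density) continuum model of toluene in place of the gas phase raises the barrier, counted from the separated molecules, by 1.4 kcal/mol. At B3LYP-D3(BJ)/def2-SVP, in electronic energy, a conductor-like polarizable continuum model of acetonitrile in place of the gas phase raises the barrier, counted from the separated molecules, by 2.1 kcal/mol, and at B3LYP-D3(BJ)/def2-SVP, in electronic energy, the SMD (solvation model based on density) continuum model of acetonitrile in place of the gas phase raises the barrier, counted from the separated molecules, by 1.9 kcal/mol.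

Where does the step lead, once both new bonds are closed? The path has a reaction energy of 14.5 kcal/mol at B3LYP-D3(BJ)/def2-SVP in the gas phase, in electronic energy, between the minima at the two ends of the path. It also has a reaction energy of 6.4 kcal/mol at ωB97M-V/def2-TZVP//B3LYP-D3(BJ)/def2-SVP in the gas phase, in electronic energy, between the minima at the two ends of the path.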